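`Cl[C:4]([CH:7]=[C:9]=[O:10])=[O:6].CC(C)(C)[CH:8]=[O:5]`

Student: What does swapping the hydrogen on the carbonyl carbon for a tert-butyl group do to this ring closure?

Tutor: Both reactions use the same partner, `Cl[C:4]([CH:7]=[C:9]=[O:10])=[O:6]`, and both join it to a carbon-oxygen double bond, C8 and O5, through the same atoms. Drawn for the tert-butyl member, the reaction is `Cl[C:4]([CH:7]=[C:9]=[O:10])=[O:6].CC(C)(C)[CH:8]=[O:5]>>CC(C)(C)[C@H:8]1[O:6][C:4](Cl)=[CH:7][C:9](=[O:10])[O:5]1`. O6-C8 forms and C9-O5 forms, and the ring closes with C4, C7 and C9 between O6 and O5. What differs is one group on C8: hydrogen in `[CH2:8]=[O:5]`, tert-butyl in `CC(C)(C)[CH:8]=[O:5]`. C8 is itself a reacting atom, the carbon on which O6-C8 forms, and O5 stands next to it.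

That leaves three questions. What does the group do to the barrier? Which new bond answers to it at the transition state? Where does the step end?

On to the barrier, and a word on its terms: energies are given in electronic energy at ωB97M-V/def2-TZVP//B3LYP-D3(BJ)/def2-SVP in the gas phase, unless something else is named, and a barrier is counted from the separated molecules. From the hydrogen member to the tert-butyl member the barrier in electronic energy above the separated molecules at ωB97M-V/def2-TZVP//B3LYP-D3(BJ)/def2-SVP in the gas phase goes down by 3.1 kcal/mol, from 5.1 kcal/mol to 2.0 kcal/mol.

Now look at each transition state in turn. The group sits on C8, and the bond to ask about is O6-C8. O6-C8 at the transition state of the tert-butyl member, 2.25 Å, is longer than that bond at the transition state of the hydrogen member, 2.16 Å. Next comes C9-O5, the bond at O5, the neighbour of C8. C9-O5 at the transition state of the tert-butyl member, 1.84 Å, is shorter than that bond at the transition state of the hydrogen member, 1.95 Å. The same question goes to each member alone. O6-C8 at the transition state of the hydrogen member, 2.16 Å, is longer than C9-O5, 1.95 Å, and O6-C8 at the transition state of the tert-butyl member, 2.25 Å, is longer than C9-O5, 1.84 Å.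

A second measure is bond order, and the bond orders are of Wiberg's kind, in the IAO basis, at B3LYP-D3(BJ)/def2-SVP. For O6-C8 the question is how much of its change it has made. The share of its change in bond order that O6-C8 has made at the transition state of the hydrogen member, 20%, is larger than that at the transition state of the tert-butyl member, 14%. C9-O5 gets the same question. The share of its change in bond order that C9-O5 has made at the transition state of the tert-butyl member, 39%, is larger than that at the transition state of the hydrogen member, 30%. At the transition state of the tert-butyl member, O6-C8 is less advanced than C9-O5, and the transition state is early in both members.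

Where does the step end? The reaction energy in electronic energy between the separate, relaxed molecules of the two sides at ωB97M-V/def2-TZVP//B3LYP-D3(BJ)/def2-SVP in the gas phase for the tert-butyl member, -23.8 kcal/mol, is higher than that for the hydrogen member, -25.1 kcal/mol.

Which distance at the transition state goes with the barrier in this pair?

In this pair the lower barrier in electronic energy above the separated molecules at ωB97M-V/def2-TZVP//B3LYP-D3(BJ)/def2-SVP in the gas phase goes with the longer O6-C8 distance at the transition state.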